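The forecaster thought of a four-electron ring closure the moment it saw the open chain next to the four-membered ring. I start from the same drawings. The open form is `[H]/N=C\[CH:6]=[CH:9]/[C:8](C)=[C:5]=O`. The closed form is `[H]/N=C\[CH:6]1[C:5](=O)[C:8](C)=[CH:9]1`.

I read the bonds off these. C5 carries the oxygen and is joined to C8. C8 carries the methyl group and is joined to C9. C9 is joined to C6, and C6 carries the imine group. C6-C5 forms. That closes a ring of four atoms: C5, C8, C9, C6. C8-C5 drops to a single bond. C8-C9 rises to a double bond. C9-C6 drops to a single bond. No bond breaks. I commit to that and move on.

Now the forecaster's reasoning on the height of the climb. The forecaster reasoned that the methyl group would matter little for the barrier. The forecaster judged the imine group to be the important one. It reasoned that the imine group would be conjugated with the whole open chain, and that closure would cut this conjugation. The forecaster expected this to push the barrier up somewhat against an unsubstituted chain. It thought that the closure would still be thermally accessible.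

Next, the forecaster's reasoning on geometry. The forecaster pictured a long forming bond at the saddle point, beyond a single bond yet inside van der Waals contact. The forecaster expected a central transition state for a closure of this type.

I turn to the calculation, geometry to begin with. For the course of the closure, the path has a single stage. At the saddle point the calculation gives a C6-C5 distance of 2.18 Å at the transition state. Once the ring is closed it gives a C6-C5 distance of 1.58 Å at the product end of the path.

How far has the bonding moved at the saddle point? I need a convention here: bond orders are Wiberg bond orders in the IAO basis and charges are IAO charges, at B3LYP-D3(BJ)/def2-SVP. The calculation gives C6-C5 with a bond order of 0.35 at the transition state. On its own scale, C6-C5 stands at 36% of its change in bond order. Around the ring I find C8-C5 with a bond order of 1.28, C8-C9 with a bond order of 1.43 and C9-C6 with a bond order of 1.31.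

What about the charges on the two carbons that join? For the carbonyl carbon the calculation gives a charge of 0.43 e on C5 at the reactant end of the path and a charge of 0.42 e on C5 at the transition state. For its partner it gives a charge of -0.21 e on C6 at the reactant end of the path and a charge of -0.27 e on C6 at the transition state.

Now the energies. Another convention: energies are given in electronic energy at ωB97M-V/def2-TZVP//B3LYP-D3(BJ)/def2-SVP in the gas phase, unless something else is named, and a barrier is counted from the minimum at the reactant end of the path. For the climb, the same saddle point gives a barrier in electronic energy above the minimum at the reactant end of the path in the gas phase of 24.9 kcal/mol at B3LYP-D3(BJ)/def2-SVP, 27.0 kcal/mol at M06-2X/def2-TZVP and 25.3 kcal/mol at ωB97M-V/def2-TZVP. Across the whole step the calculation gives a reaction energy of -3.1 kcal/mol in electronic energy between the minima at the two ends of the path at ωB97M-V/def2-TZVP//B3LYP-D3(BJ)/def2-SVP in the gas phase.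

I take the verdicts one by one. On the barrier: the blind forecast of 27.0 kcal/mol for the barrier in electronic energy above the minimum at the reactant end of the path at ωB97M-V/def2-TZVP//B3LYP-D3(BJ)/def2-SVP in the gas phase came out 1.7 kcal/mol too high, which counts as a hit. On the length of the new bond: the blind forecast of 2.15 Å for C6-C5 at the transition state came out 0.03 Å too short, which counts as a hit. On the place of the saddle point along the path: the blind forecast that the transition state would be central does not hold: the transition state is early.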